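On seeing `c1cc(-c2cc3c([n:8]c2)c(C(N)=O)ccc3)ccc1C.[CH3:3][Br:2]>>c1ccc(C(=O)N)c2[n+:8](cc(cc21)-c1ccc(C)cc1)[CH3:3].[Br-:2]`, the forecaster thought of two neutral molecules that would become an ion pair. I commit to the drawing and read it plainly. As drawn, the step is an SN2 attack on an alkyl halide by a pyridine-type nitrogen. N8 is a ring nitrogen, and C3 is the methyl carbon that carries Br2. Two bonds are on the list: N8-C3 forms and C3-Br2 breaks. In the product N8 bears the positive charge, and Br2 is a bromide anion.

Now I take the forecaster's reasons one at a time. The forecaster reasoned that the barrier should be raised by the charge separation. It judged that considerable separation would be needed before the system gained anything. It expected the weak carbon-bromine bond and the good leaving group to help. It thought the polarisable ring nitrogen would help too. The tolyl group was thought to add only a small push.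

The forecaster argued that the carboxamide group would matter more. It reasoned that attack would partly give up an internal contact between an amide hydrogen and the nitrogen lone pair. It expected the carbonyl group to withdraw electron density slightly. These effects should raise the barrier over that of a plain pyridine-type nucleophile. The forecaster thought the amide dipole might offset part of this.

On the geometry, the forecaster pictured a product-like transition state. It expected C3-Br2 to be stretched well beyond its normal length. It expected N8-C3 to be largely formed but long.

That is the reasoning. I turn to the calculation. The neural network potential OrbMol v2 provided the coordinates and energies. I keep to the setting: gas-phase electronic energy, with barriers measured from the separated molecules, where nothing else is named.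

How high is the step? The calculation finds a barrier of 33.2 kcal/mol. The blind forecast of 23.0 kcal/mol for the barrier ended up 10.2 kcal/mol too low. One initial conformer stands behind the barrier.

Next I need the bonds, and I fix my terms. Charges and Wiberg bond orders are those of GFN2-xTB.

I take the carbon-bromine bond now. I read C3-Br2 at 1.94 Å at the path's start. Beside it I set C3-Br2 at 2.51 Å in the transition state. That same picture carries C3-Br2 with a bond order of 0.50. The guess of 2.48 Å for C3-Br2 lay 0.03 Å too short.

One bond remains, the one between nitrogen and carbon. I read N8-C3 at 1.47 Å at the end of the path. I set N8-C3 with a bond order of 0.43 at the saddle point beside it, and with it N8-C3 at 1.92 Å at the saddle point. The forecast of 2.03 Å for N8-C3 came out 0.11 Å too long. The potential approximates ωB97M-V/def2-TZVPD.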